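On seeing the structures, the forecaster reasoned that the nitrogen with the formal negative charge would be the nucleophilic end of the dipole. Those structures, with labels on the reacting atoms, are `C/[N:5]=[N+:8](\C)[N-:1]C(=O)C(F)(F)F.c1ccc([C:9]#[CH:4])nc1>>C[N:5]1[N:8](C)[N:1](C(=O)C(F)(F)F)[CH:4]=[C:9]1c1ccccn1`. As drawn, from left to right, this step is a 1,3-dipolar cycloaddition of an azimine to an alkyne. Partner A is `C/[N:5]=[N+:8](\C)[N-:1]C(=O)C(F)(F)F`, which bears N1, N5 and N8, and partner B is `[CH:4]#[C:9]c1ccccn1`, which bears C4 and C9.

What can be read from the drawing alone? N1 bears the trifluoroacetyl group, while N5 and N8 each bear a methyl group. N8 carries the formal positive charge. C9 bears the pyridyl ring, and C4 is the terminal carbon with its hydrogen. Two bonds form, N5-C9 and N1-C4, and a ring of five atoms closes in the product.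

What, then, could be said of the forming bonds before any calculation? The forecaster reasoned that the trifluoroacetyl group would drain charge from N1 into its carbonyl. It judged that C4 would be the more electrophilic alkyne carbon. N1-C4 was expected to be the more developed bond at the transition state. N5-C9 was expected to stay the longer one, as a bond between the less nucleophilic nitrogen and the substituted carbon. And the height of the barrier? The forecaster assumed that an electronic cost and the entropic penalty of bringing two molecules together would both enter it. It thought that the trifluoroacetyl group should raise the electronic part, and that the pyridyl ring should lower that part slightly. Where on the path should the transition state lie? The forecaster concluded that a strongly exothermic ring closure should place it early, with both forming bonds still long.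

All of that needs testing, and the shape of the path has to be known before anything else. Here the path runs in one stage, through a saddle point with a single imaginary frequency of 373i cm-1.

Which distances mark that saddle point? The optimised structure has an N5-C9 distance of 2.26 Å at the transition state. The forecast of 2.35 Å for N5-C9 was 0.09 Å too long, which counts as a hit. And the bond to the terminal carbon? The same structure has an N1-C4 distance of 2.03 Å. The forecast of 2.15 Å for N1-C4 was 0.12 Å too long, which counts as a hit.

A distance at a saddle point needs an end point to be read against. The path ends with an N5-C9 distance of 1.43 Å at the product end of the path and an N1-C4 distance of 1.41 Å.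

How much bonding exists at these distances? Bond orders are the next measure. In what follows, the bond orders are of Wiberg's kind, in the IAO basis and the charges are IAO charges, at B3LYP-D3(BJ)/def2-SVP. The saddle point carries an N5-C9 bond order of 0.28 at the transition state and an N1-C4 bond order of 0.37. What share of the whole change is that? N5-C9 has made 27% of its change in bond order, and N1-C4 has made 35% of its change in bond order. The two forming bonds have made 31% of their change in bond order on average. The blind forecast that the transition state would be early holds: this is an early transition state.

Does the motion across the saddle point tell anything further? In the imaginary mode's own terms, N5-C9 makes up 40% of the stretching of the two forming bonds in the imaginary mode, and N1-C4 makes up 60% of the stretching of the two forming bonds in the imaginary mode. The calculation also assigns the pair a synchronicity of 0.87 at the transition state. The bonds of the three nitrogens and of the alkyne have to be checked too, and there the saddle point has an N5-N8 bond order of 1.38 at the transition state, an N8-N1 bond order of 1.19 and a C9-C4 bond order of 2.42.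

Which way do the frontier orbitals lean between the two partners? The gap from the HOMO of partner A to the LUMO of partner B at B3LYP-D3(BJ)/def2-SVP, 5.5 eV, is larger than the gap from the HOMO of partner B to the LUMO of partner A at B3LYP-D3(BJ)/def2-SVP, 4.6 eV.

Only now can the cost be asked about, and its terms must be fixed beforehand: barriers are counted from the separated molecules; unless something else is named they are given in free energy (harmonic, 1 M), in the gas phase, at ωB97M-V/def2-TZVP//B3LYP-D3(BJ)/def2-SVP. Reaching the saddle point means bending both partners and then gaining from their contact. The 12.3 kcal/mol of electronic energy to distort partner A, the 9.2 kcal/mol of electronic energy to distort partner B and the electronic interaction energy of -19.2 kcal/mol between them add up to the barrier of 2.3 kcal/mol in electronic energy above the separated molecules at B3LYP-D3(BJ)/def2-SVP in the gas phase.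

What does the whole step deliver? The two sides are separated by a -48.3 kcal/mol reaction energy in free energy (harmonic, 1 M) between the separate, relaxed molecules of the two sides at ωB97M-V/def2-TZVP//B3LYP-D3(BJ)/def2-SVP in the gas phase.

One question remains, the climb in free energy. The calculation arrives at a 21.1 kcal/mol barrier in free energy (harmonic, 1 M) above the separated molecules at ωB97M-V/def2-TZVP//B3LYP-D3(BJ)/def2-SVP in the gas phase. The blind forecast of 24.0 kcal/mol for the barrier in free energy (harmonic, 1 M) above the separated molecules at ωB97M-V/def2-TZVP//B3LYP-D3(BJ)/def2-SVP in the gas phase was 2.9 kcal/mol too high.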